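`C=[C:7]([NH+:9]1CCCC1)[O-:4].[OH2:6]`

On the left stands a molecule whose ring nitrogen, N9, carries H9 and a formal positive charge. Its neighbour C7 carries O4, with a formal negative charge, and a double bond to a methylene end. Beside it stands one water molecule, O6 with H6. The step as drawn is `C=[C:7]([NH+:9]1CCCC1)[O-:4].[OH2:6]>>C=[C:7]([N:9]1CCCC1)[OH:4].[OH2:6]`.

The ring on the left has five atoms, one nitrogen and four carbons, and it comes through the step as drawn on both sides.

The step drawn here, read from left to right, is a proton transfer step of an addition of a nitrogen nucleophile to a heterocumulene (the proton moves in the zwitterion over one relay molecule).

What must change? Two bonds break, H9-N9 and O6-H6. Two bonds form, H9-O6 and O4-H6. The oxygen O6 therefore receives one hydrogen and gives up another, and the charges drawn on N9 and O4 are gone on the right.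

How high is the saddle point of this step, and does that question have one answer? A convention has to be named before any number: energies are given in electronic energy at ωB97M-V/def2-TZVP//B3LYP-D3(BJ)/ma-def2-SVP (with p functions on hydrogen) in a conductor-like polarizable continuum model of water and a barrier is counted from the separated molecules, unless something else is named; the geometries were optimised in that medium too. On that footing, the calculation finds a 5.3 kcal/mol barrier at ωB97M-V/def2-TZVP//B3LYP-D3(BJ)/ma-def2-SVP (with p functions on hydrogen) in a conductor-like polarizable continuum model of water, in electronic energy, above the separated molecules.

What do the vibrations of the molecules do to this number? Zero-point energy comes first, and with it the saddle point stands at a 4.5 kcal/mol barrier at ωB97M-V/def2-TZVP//B3LYP-D3(BJ)/ma-def2-SVP (with p functions on hydrogen) in a conductor-like polarizable continuum model of water, in electronic energy with zero-point energy, above the separated molecules. At B3LYP-D3(BJ)/ma-def2-SVP (with p functions on hydrogen) in a conductor-like polarizable continuum model of water, electronic energy with zero-point energy in place of electronic energy moves the barrier, counted from the separated molecules, by 0.8 kcal/mol: the two values count as about the same.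

And enthalpy? The next value is a 3.1 kcal/mol barrier at ωB97M-V/def2-TZVP//B3LYP-D3(BJ)/ma-def2-SVP (with p functions on hydrogen) in a conductor-like polarizable continuum model of water, in enthalpy, above the separated molecules. At B3LYP-D3(BJ)/ma-def2-SVP (with p functions on hydrogen) in a conductor-like polarizable continuum model of water, enthalpy in place of electronic energy lowers the barrier, counted from the separated molecules, by 2.2 kcal/mol.

What becomes of the barrier in free energy? Every vibration is treated as harmonic to begin with, and the calculation arrives at a 14.2 kcal/mol barrier at ωB97M-V/def2-TZVP//B3LYP-D3(BJ)/ma-def2-SVP (with p functions on hydrogen) in a conductor-like polarizable continuum model of water, in free energy (harmonic, 1 atm), above the separated molecules. At B3LYP-D3(BJ)/ma-def2-SVP (with p functions on hydrogen) in a conductor-like polarizable continuum model of water, free energy (harmonic, 1 atm) in place of electronic energy raises the barrier, counted from the separated molecules, by 8.9 kcal/mol.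

Does the handling of the soft vibrations matter? The treatment of low modes after Grimme gives each vibration an entropy between that of a harmonic oscillator and that of a free rotor, nearer the rotor the softer the vibration, while zero-point energy and enthalpy stay harmonic. This treatment yields a 14.3 kcal/mol barrier at ωB97M-V/def2-TZVP//B3LYP-D3(BJ)/ma-def2-SVP (with p functions on hydrogen) in a conductor-like polarizable continuum model of water, in free energy (low modes after Grimme, 1 atm), above the separated molecules.

What does the choice of standard state do? With harmonic vibrations, the other standard state gives a 12.3 kcal/mol barrier at ωB97M-V/def2-TZVP//B3LYP-D3(BJ)/ma-def2-SVP (with p functions on hydrogen) in a conductor-like polarizable continuum model of water, in free energy (harmonic, 1 M), above the separated molecules. With the low modes treated as above, the same standard state gives a 12.4 kcal/mol barrier at ωB97M-V/def2-TZVP//B3LYP-D3(BJ)/ma-def2-SVP (with p functions on hydrogen) in a conductor-like polarizable continuum model of water, in free energy (low modes after Grimme, 1 M), above the separated molecules.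

Where does the step lead?

The step has a reaction energy of -2.8 kcal/mol at B3LYP-D3(BJ)/ma-def2-SVP (with p functions on hydrogen) in a conductor-like polarizable continuum model of water, in electronic energy, between the minima at the two ends of the path.

The calculation finds a reaction energy of -4.9 kcal/mol at ωB97M-V/def2-TZVP//B3LYP-D3(BJ)/ma-def2-SVP (with p functions on hydrogen) in a conductor-like polarizable continuum model of water, in electronic energy, between the minima at the two ends of the path.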